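What can two drawings be trusted to say on their own? `C/[CH:7]=[CH:11]/N.C[NH:9][CH:14]=O>>C[CH:7]([CH:11](N)[CH:14]=O)[NH:9]C` is the first reaction, and `[CH2:8]=[CH2:2].[H]/N=[C:6]1/NC(=O)[CH:1]1[OH:12]>>[H]/N=[C:6](/NC(=O)[CH:1]=[O:12])[CH2:2][CH3:8]` is the second reaction. Nothing here is taken on trust: each atom is checked against those two lines, one reaction at a time, and a computed figure enters only once every atom has been traced.

Start with what goes into the first reaction. One partner is `C/[CH:7]=[CH:11]/N`, a chain of three carbons with a double bond between C7 and C11. C7 carries a methyl group and one hydrogen; C11 carries an amino group and one hydrogen. The other partner is `C[NH:9][CH:14]=O`, a formamide. Its nitrogen, N9, bears a methyl group and one hydrogen, and it is bonded to C14, which bears one hydrogen and a doubly bonded oxygen. Count the bonds to hydrogen and the alkene shows seven, the amide five. On the right of the arrow stands a single molecule, `C[CH:7]([CH:11](N)[CH:14]=O)[NH:9]C`. Trace the atoms into it. The formyl unit, C14 with its oxygen and its hydrogen, now stands on C11. The methylamino unit, N9 with its methyl group and its hydrogen, now stands on C7. Two bonds form: C14-C11 forms between the formyl carbon and the carbon with the amino group, and N9-C7 forms between the nitrogen and the carbon with the methyl group. One bond breaks: N9-C14, the amide link itself, breaks. C11-C7 drops to a single bond. The four atoms N9, C14, C11 and C7 are the reacting atoms, and at the saddle point they form a ring of four atoms. Now check the hydrogens. Each one ends on the atom it started on: N9 keeps its hydrogen, C14 keeps its hydrogen, and the amino group on C11 keeps both of its own. What is new at the end is an aldehyde group on C11 and an amine at N9 that carries a methyl group and C7; the amide and the alkene are gone. Each barrier is counted from the separated molecules; all stand at ωB97M-V/def2-TZVP on geometries from B3LYP-D3(BJ)/def2-SVP in the gas phase. A frequency calculation at B3LYP-D3(BJ)/def2-SVP gives the zero-point and thermal terms; the temperature is 298.15 K. The first reaction's barrier in kcal/mol: electronic energy 56.7; with zero-point energy 58.0; enthalpy 56.9; free energy (harmonic, 1 atm) 71.1; free energy (low modes after Grimme, 1 M) 69.2.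

The second reaction gets the same audit. One partner is `[CH2:8]=[CH2:2]`, ethene: C2 and C8 joined by a double bond, with two hydrogens on each. The other partner is `[H]/N=[C:6]1/NC(=O)[CH:1]1[OH:12]`, which holds a ring of four atoms: C6, a nitrogen with one hydrogen, a carbonyl carbon and C1. Outside the ring, C6 carries a doubly bonded nitrogen with its own hydrogen, and C1 carries one hydrogen and a hydroxyl group, O12 with H12. Each partner has four bonds to hydrogen. On the right of the arrow stands `[H]/N=[C:6](/NC(=O)[CH:1]=[O:12])[CH2:2][CH3:8]`, one open chain. Walk along it from the methyl end: C8, then C2, then C6 with its doubly bonded nitrogen, then the former ring nitrogen, the carbonyl carbon, and C1 with O12 at the end. C2-C6 forms between an ethene carbon and the carbon of the imine. C8-H12 forms at the other ethene carbon. Two bonds break: C6-C1 breaks, and the ring opens; O12-H12 breaks, and the hydroxyl group is gone. C1-O12 rises to a double bond, and C2-C8 drops to a single bond. The reacting atoms are C8, C2, C6, C1, O12 and H12, and at the saddle point they form a ring of six atoms. The hydrogens need checking here too. Eight bonds to hydrogen stand on the left and eight on the right, yet H12 has changed partner, from oxygen to carbon. What is new at the end is an ethyl group on C6 and an aldehyde group at C1, while the carbonyl group and the imine stand on both sides of the arrow. For the second reaction, in kcal/mol: 59.8 in electronic energy, 57.2 with zero-point energy, 56.5 as an enthalpy, 68.0 as a free energy (harmonic, 1 atm), 66.4 as a free energy (low modes after Grimme, 1 M).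

Each arrow has a pair of partners on its left: the alkene with the formamide, and ethene with the ring compound. From 1 atm to 1 M both free-energy barriers fall by 1.9 kcal/mol at 298.15 K (RT ln 24.46): in each reaction two molecules become one saddle point. The low modes' treatment after Grimme moves the first reaction's barrier by 0.0 and the second's by +0.3 kcal/mol in the last step, apart from the standard state.

Each reaction holds a carbon-carbon double bond that ends as a single bond, each makes a new carbon-carbon bond, and each ends with an aldehyde group. Each right-hand side is free of rings. The first reaction forms two bonds and breaks one; the second reaction forms two and breaks two. The first reaction trades one carbon-nitrogen bond for another, at a new carbon. The second reaction opens a ring, and the first reaction has none to open. At the saddle point the reacting atoms make a ring of four in the first reaction and a ring of six in the second. Set the two drawings side by side, look at which atoms carry the changing bonds, and one or more of the bonds that form or break in the second reaction end at a hydrogen atom, in the first reaction none does; both start from two molecules and end as one; the two are paired because their electronic barriers lie within 5.0 kcal/mol, their heavy atoms within three, they share no molecule and are not of one class. The second reaction's barrier is the higher by 3.1 kcal/mol in electronic energy and the lower by 2.8 kcal/mol in free energy (low modes after Grimme, 1 M): the two have changed places. Zero-point energy gives +3.9, the step to enthalpy -0.4, the step to free energy +2.7 and the last step -0.3 kcal/mol to the first reaction's barrier less the second's: in sum +5.9 kcal/mol, from -3.1 kcal/mol in electronic energy to +2.8 kcal/mol in free energy (low modes after Grimme, 1 M); a plus raises the first reaction's barrier against the second's. The largest of the four parts is that of zero-point energy; in 57 of every 100 pairs of this kind (a hydrogen at the changing bonds in one reaction alone; both from two molecules to one) drawn as this one is, computed alike, in which one step leads at all, the same step leads. Zero-point energy shifts the second reaction's barrier by -2.6 and the first reaction's by +1.3 kcal/mol; 3.9 kcal/mol lies between the two steps, and the lower one is the second reaction's.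

In the second reaction, O12-H12 is the bond of the hydroxyl group on C1, the ring carbon beside C6. Hydrogen by hydrogen, the first reaction has twelve modes above 2,500 cm-1 in the two separate molecules and twelve at the saddle point; the second has eight and seven; in both the first count equals the number of bonds to hydrogen atoms; O12-H12, the one bond to hydrogen that breaks in the second reaction, stands beside one such mode that is missing at its saddle point; the first reaction has no bond to hydrogen that breaks and keeps every such mode. Mark the bonds to hydrogen on both drawings, set them apart from everything else, and the modes above 2,500 cm-1 move the first reaction's barrier by -0.6 and the second's by -5.6 kcal/mol: the second reaction's part is the lower by 5.0 kcal/mol; all other modes together move the first's by +1.9 and the second's by +3.0 kcal/mol. The second reaction hands a hydrogen from oxygen to carbon, and in this pair, as in 67 of 100 of its kind, the lower zero-point step is that of the reaction with a hydrogen among the atoms whose bonds form or break; here every pair of the kind is counted, whichever step leads, and only the two zero-point steps are compared. The modes above 2,500 cm-1 are the stretches of the bonds to hydrogen; in the second reaction the hydrogen whose bond breaks has no such stretch at the saddle point, and that stretch's zero-point energy comes off the barrier; the modes above 2,500 cm-1 put 5.0 kcal/mol between the two zero-point steps, and all other modes together take back 1.1 kcal/mol of it.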